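Look at the groups on the reacting atoms in `N#CC[C:5](CC#N)=[S+:9][O-:1].CO[C:4]#[C:8]C>>CO[C:4]1=[C:8](C)[O:1][S:9][C:5]1(CC#N)CC#N`. The step drawn here, read from left to right, is a 1,3-dipolar cycloaddition of a sulfine (a thiocarbonyl oxide) to an alkyne. You have two molecules on the left side. The sulfine `N#CC[C:5](CC#N)=[S+:9][O-:1]` carries two cyanomethyl groups on C5, and each of those groups ends in a cyano group. C5 is double-bonded to S9, and S9 carries O1; as drawn, S9 has a formal positive charge and O1 a formal negative charge. And the second molecule? The alkyne `C[C:8]#[C:4]OC` has a triple bond between C4 and C8, with a methoxy group on C4 and a methyl group on C8. The right side holds one molecule, `CO[C:4]1=[C:8](C)[O:1][S:9][C:5]1(CC#N)CC#N`, a ring of five atoms with no formal charges. Which bonds are new? You can read two from the labels: C5-C4 forms, joining the carbon with the methoxy group to the carbon with the cyanomethyl groups, and O1-C8 forms, joining the oxygen to the carbon with the methyl group. Which bonds are gone? No bond breaks outright. C5-S9 drops to a single bond, and C4-C8, a triple bond on the left side, is a double bond on the right side.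

A reaction energy here is the product side's energy less the reactant side's, taken between the separate, relaxed molecules of the two sides; everything here is at B3LYP-D3(BJ)/def2-SVP in the gas phase, the geometries and harmonic frequencies too; the class is one in which two molecules become one. The electronic reaction energy of this step, -69.2 kcal/mol, becomes -65.7 kcal/mol with zero-point energy: the correction amounts to +3.5 kcal/mol. Every vibration keeps some energy even at absolute zero, its zero-point energy; one molecule made from two has more vibrations than the two had together. Whatever the class, over 22,029 computed steps in which two molecules become one, the largest with 28 non-hydrogen atoms, around a median of +4.5 kcal/mol, four in five of the corrections lie from +3.4 kcal/mol to +5.6 kcal/mol; for a step whose class is not counted, that gives: electronic reaction energy plus 4.5 kcal/mol, margin 1.1 kcal/mol. That margin comes from the classes counted, most of them cycloadditions, and holds less often outside them. For the 679 steps counted in this class alone the correction has a median of +4.3 kcal/mol and spans +3.8 kcal/mol to +4.8 kcal/mol in four cases of five; this step's own correction lies under that range. To estimate the reaction energy with zero-point energy of a further step of this class, add 4.3 kcal/mol to its electronic reaction energy and allow 0.5 kcal/mol (how far that range reaches from its median); the margins told here describe the correction's spread, not the reaction energy's accuracy. On this step, by the count of molecules alone, -69.2 kcal/mol plus 4.5 kcal/mol gives -64.7 kcal/mol, 1.0 kcal/mol from the computed -65.7 kcal/mol: inside the count's margin of 1.1 kcal/mol. With the class known, -69.2 kcal/mol plus 4.3 kcal/mol comes to -64.9 kcal/mol, which leaves 0.8 kcal/mol to the computed -65.7 kcal/mol, outside the class's margin of 0.5 kcal/mol; of the two the class's rule lands nearer. Oxidised sulfur needs a larger basis than def2-SVP. With the geometries unchanged, a better level, ωB97M-V/def2-TZVP, gives this step an electronic reaction energy of -59.7 kcal/mol.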